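`C[C@@H]1[C@@H](C)[C@H:7]2[CH:3]=[CH:2][C@@H:4]1[C:8](=O)[O:5]2>>O=[C:8]=[O:5].C[C@@H]1[C@@H](C)[CH:7]=[CH:3][CH:2]=[CH:4]1`

`C[C@@H]1[C@@H](Br)[C@H:7]2[CH:3]=[CH:2][C@@H:4]1[C:8](=O)[O:5]2>>O=[C:8]=[O:5].C[C@@H]1[C@@H](Br)[CH:7]=[CH:3][CH:2]=[CH:4]1`

Each of the two reactions drawn here, read from left to right, is a retro-Diels-Alder loss of carbon dioxide from the bicyclic adduct of a 2-pyrone and an alkene.

One group separates the two drawings. The methyl member has a methyl group on the ring carbon bonded to C7, and the bromo member has a bromine atom on that carbon. That carbon carries no label and none of its own bonds changes, but C7 loses a bond, so the changed group sits next to a reacting atom.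

Everything else in the starting materials is common to both. Each is a bicyclic lactone with C7 and C4 as bridgeheads. Three two-atom bridges link them: C3 and C2 with their double bond; O5 and the carbonyl carbon C8; and the two saturated ring carbons, one with the changed group, the other bonded to C4 and bearing a methyl group that both members share.

Two bonds break, C4-C8 and C7-O5, and none forms. C2-C3 drops to a single bond. C4-C2 rises to a double bond, C3-C7 rises to a double bond, and O5-C8 rises to a double bond. O5 and C8 leave with the carbonyl oxygen as carbon dioxide. What stays is a six-membered carbon ring with two conjugated double bonds, still bearing both substituents on its two saturated carbons.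

The energies in both media rest on the geometries optimised in the gas phase; for either member a barrier is the height above the reactant at its lowest located minimum; a gap is called only where it is larger than 1.0 kcal/mol; the kind of energy and the level stay the same throughout: electronic energy, at B3LYP-D3(BJ)/def2-SVP.

The methyl member comes to a barrier of 31.8 kcal/mol in the gas phase, the bromo member to one of 30.4 kcal/mol, a gap of 1.4 kcal/mol with the bromo member as the lower.

In a conductor-like polarizable continuum model of acetonitrile the calculation gives 29.5 kcal/mol for the methyl member and 28.2 kcal/mol for the bromo member; the bromo member's is the lower by 1.3 kcal/mol.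

Between the gas phase and the conductor-like model of acetonitrile the two barriers move by -2.3 kcal/mol (the methyl member) and -2.2 kcal/mol (the bromo member); the bromo member's barrier less the methyl member's makes a gap of -1.4 kcal/mol before the change and of -1.3 kcal/mol after, a move of 0.1 kcal/mol.

Over 115 counted pairs, made of 117 reactions of this class, barriers move by 2.1 kcal/mol in the median, gaps by 0.3 kcal/mol, each taken without its sign; in eight of ten pairs the gap moves by 0.5 kcal/mol at most; where the gap is called in the gas phase, in 26 pairs, the order holds in the conductor-like model of acetonitrile in 23, turns in none and is too close to call in 3; this pair is among those counted.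

As for a further pair of this class, the estimate of the gap in the conductor-like model of acetonitrile is the gap in the gas phase, to within 0.5 kcal/mol in eight cases of ten; a single barrier is another matter: its median move, 2.1 kcal/mol, is at least twice the gap's, 0.3 kcal/mol; the 0.5 kcal/mol comes from the spread of the gaps' moves and says nothing of the error of the continuum model.

This pair's own move of the gap, 0.1 kcal/mol, lies within the 0.5 kcal/mol that covers eight cases of ten; and the order stands: the lower barrier is the bromo member's in the gas phase and in the conductor-like model of acetonitrile.

How often such an estimate holds was counted on some computed cases of the class; for further cases it may hold less often.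

Outside that comparison, on the same geometries, the more reliable ωB97M-V/def2-TZVP gives gas-phase barriers of 38.5 kcal/mol for the methyl member and 38.1 kcal/mol for the bromo member. By those values the two barriers are too close to rank. In acetonitrile, by the same solvent shifts as above, they become 36.2 kcal/mol for the methyl member and 35.9 kcal/mol for the bromo member, so there the two barriers are too close to rank.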